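Question: which bonds change in the step `CC(C)C[C@:2]1(C)[CH:5]=[CH:6][C:7]1=O>>CC(C)C/[C:2](C)=[CH:5]\[CH:6]=[C:7]=O`, and what barrier does the calculation give for it? In the reactant `CC(C)C[C@:2]1(C)[CH:5]=[CH:6][C:7]1=O`, C2 carries a methyl group and an isobutyl group and is bonded to the carbonyl carbon C7 and to the alkene carbon C5; C5 and C6 each carry one hydrogen. The step drawn here, read from left to right, is an electrocyclic ring opening of a cyclobutenone to a vinylketene. The ring of the reactant has four members: C2, C5, C6 and C7. The product `C/[C:2](=[CH:5]/[CH:6]=[C:7]=O)CC(C)C` is an open chain of these same four carbons, with the carbonyl oxygen at the C7 end and the methyl and isobutyl groups at the C2 end. The C7-C2 bond breaks. C5-C2 rises to a double bond, C6-C5 drops to a single bond, and C7-C6 rises to a double bond, which places C7 in a ketene unit between C6 and the oxygen. C2 is a stereocentre in the reactant and an alkene carbon in the product. Across C5-C2 in the product as drawn, the isobutyl group stands cis to C6 and the methyl group trans to it. Every barrier is taken from the reactant at its lowest located minimum; every structure stays as optimised in the gas phase; a solvent model changes the energy alone; every barrier here is an electronic energy at B3LYP-D3(BJ)/def2-SVP. The barrier of this step is 26.8 kcal/mol in the gas phase, 28.3 kcal/mol in a conductor-like polarizable continuum model of acetonitrile: the change of medium shifts the barrier by +1.5 kcal/mol. In the class as counted, 919 steps, this change of medium moves the barrier by +1.4 kcal/mol in the median; +0.4 kcal/mol to +2.1 kcal/mol covers eight of ten steps; this step, itself counted, lies within that span. When a further step of the class is taken up, to get the barrier in the conductor-like model of acetonitrile, add 1.4 kcal/mol to the one in the gas phase; the margin on that is 1.0 kcal/mol (so far does the span reach from its median); that margin is on the change of medium alone; the margin of this class is larger than half of its median shift (1.0 kcal/mol against 1.4 kcal/mol): in eight of ten counted steps the barrier shifts the same way, by +0.4 kcal/mol at one end and +2.1 kcal/mol at the other. On the present step 26.8 kcal/mol plus 1.4 kcal/mol comes out at 28.2 kcal/mol, beside 28.3 kcal/mol computed in the conductor-like model of acetonitrile, and that leaves 0.1 kcal/mol, inside the margin; without the 1.4 kcal/mol of the rule the gap is 1.5 kcal/mol.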